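What sits on the reacting atoms? The step is drawn as `CC(C)[C@]1(C)C[C@@H:1]2[CH:5]=[N:6][C@@:8]1(C)[N:9]=[N:4]2>>CC(C)[C@]1(C)C[CH:1]=[CH:5][N:6]=[C:8]1C.[N:4]#[N:9]`. C1 carries one hydrogen and is joined to a methylene group. C8 carries a methyl group and is joined to the ring carbon that bears a second methyl group and an isopropyl group. C5 carries one hydrogen and is doubly bonded to N6. A nitrogen-nitrogen double bond, N9 and N4, bridges C8 and C1.

Which bonds change? C8-N9 and N4-C1 break, and the two nitrogens leave as dinitrogen. C1-C5 rises to a double bond, C8-N6 rises to a double bond, and C5-N6 drops to a single bond.

The step drawn here, read from left to right, is a retro-Diels-Alder loss of dinitrogen from the bicyclic adduct of an azine and an alkene.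

What would one expect from these structures? The forecaster reasoned that the barrier should be raised by the need to break two single bonds largely before the triple bond of dinitrogen and the new pi bonds form. It reasoned that conjugation with the imine and the methyl group at C8 should ease that climb somewhat. The forecaster expected the step to run downhill, through the formation of dinitrogen and the gain of a conjugated product.

How high is the barrier? Unless something else is named, an energy here is an electronic energy at ωB97M-V/def2-TZVP on geometries from B3LYP-D3(BJ)/def2-SVP in the gas phase, and a barrier is counted from the reactant at its lowest located minimum. The calculation finds a barrier in electronic energy above the reactant at its lowest located minimum at ωB97M-V/def2-TZVP//B3LYP-D3(BJ)/def2-SVP in the gas phase that comes to 9.5 kcal/mol.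

The blind forecast of 33.0 kcal/mol for the barrier in electronic energy above the reactant at its lowest located minimum at ωB97M-V/def2-TZVP//B3LYP-D3(BJ)/def2-SVP in the gas phase came out 23.5 kcal/mol too high.

What happens when the kind of energy changes? The first correction yields a barrier in electronic energy with zero-point energy above the reactant at its lowest located minimum at ωB97M-V/def2-TZVP//B3LYP-D3(BJ)/def2-SVP in the gas phase that comes to 7.7 kcal/mol. Then comes a barrier in enthalpy above the reactant at its lowest located minimum at ωB97M-V/def2-TZVP//B3LYP-D3(BJ)/def2-SVP in the gas phase that comes to 8.0 kcal/mol.

The free energy of activation is the difference in Gibbs free energy between the saddle point and the reactant, the quantity that sets the rate of the step. The next entry is a barrier in free energy (harmonic, 1 atm) above the reactant at its lowest located minimum at ωB97M-V/def2-TZVP//B3LYP-D3(BJ)/def2-SVP in the gas phase that comes to 7.5 kcal/mol. The last variant, for the low modes and the standard state, has a barrier in free energy (low modes after Grimme, 1 M) above the reactant at its lowest located minimum at ωB97M-V/def2-TZVP//B3LYP-D3(BJ)/def2-SVP in the gas phase that comes to 7.5 kcal/mol.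

What do other levels of theory give on the same geometries? Keeping the structures of the saddle point and of the minima on both sides as B3LYP-D3(BJ)/def2-SVP gave them, the barrier in electronic energy above the reactant at its lowest located minimum in the gas phase is 6.3 kcal/mol at B3LYP-D3(BJ)/def2-SVP, 8.4 kcal/mol at M06-2X/6-311+G(d,p), 9.0 kcal/mol at M06-2X/6-31G(d), 9.7 kcal/mol at ωB97X-D/def2-TZVP and 9.5 kcal/mol at ωB97M-V/def2-TZVP.

What does a surrounding medium do? Going from the gas phase to the SMD (solvation model based on density) continuum model of acetonitrile at B3LYP-D3(BJ)/def2-SVP, in electronic energy, raises the barrier, counted from the reactant at its lowest located minimum, by 2.0 kcal/mol.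

Where does the step lead? The path ends with a reaction energy in electronic energy between the minima at the two ends of the path at ωB97M-V/def2-TZVP//B3LYP-D3(BJ)/def2-SVP in the gas phase that comes to -38.1 kcal/mol.

The blind forecast of -45.0 kcal/mol for the reaction energy in electronic energy between the separate, relaxed molecules of the two sides at ωB97M-V/def2-TZVP//B3LYP-D3(BJ)/def2-SVP in the gas phase came out 8.5 kcal/mol too low.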